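The bonds to be made and broken stand in the reaction as drawn, `C[N:5](C)[C:3][CH3:7]>>C[N:5](C)[CH:3]=[CH2:7]`: H7-C3 has to form and H7-C7 has to break. The step drawn here, read from left to right, is a 1,2-shift of hydrogen in a singlet carbene.

What is the starting molecule? Its plain structure is `C[C]N(C)C`. C3 is the carbene carbon, and as drawn it carries two bonds and no hydrogen: one bond goes to N5, the other to C7. C7 is the carbon of a methyl group, and H7 is one of its three hydrogens. N5 has three single bonds, one to C3 and one to each of two methyl groups. The molecule is drawn open-chain and neutral, with no formal charge on any atom.

Which atoms take part in the change? H7 starts on C7 and ends on C3, and these two carbons are directly bonded to each other in both structures. The reacting atoms are therefore neighbours, and no atom is added or lost between the two sides of the drawing. C3-N5 is drawn as a single bond on both sides. The two methyl groups on N5 have no bond among those that change.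

What is new in the product? Its plain structure is `C=CN(C)C`. C7-C3 rises to a double bond. C3 now bears the former H7 beside N5, and C7 has become a methylene end with two hydrogens.

On geometries from B3LYP-D3(BJ)/def2-SVP throughout: electronic energies in the gas phase, with barriers from the reactant at its lowest located minimum. +1.5 kcal/mol: by so much this step's barrier moves from B3LYP-D3(BJ)/def2-SVP, 29.5 kcal/mol, to ωB97M-V/def2-TZVP, 31.0 kcal/mol. The class's own record, 117 steps computed alike: a median move of +0.8 kcal/mol, eight of ten from -0.7 kcal/mol to +2.2 kcal/mol: this step lies inside that span. A next step of this class computed alike: its barrier at B3LYP-D3(BJ)/def2-SVP plus the class's median, give or take 1.5 kcal/mol, is what to expect at ωB97M-V/def2-TZVP: it held in eight of ten or more of these steps. For this step too the sum came within the allowance: 30.3 kcal/mol, 0.7 kcal/mol from its barrier at ωB97M-V/def2-TZVP; without the median added the miss is 1.5 kcal/mol; this step is itself among the 117 steps counted.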